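What happens when these two molecules meet, `O=[C:2]=[CH2:8].C[C:3]#[C:9]C(F)F>>C[C:3]1=[C:9](C(F)F)[CH2:8][C:2]1=O`, and how would you reason your way through it?

Let us start where someone holding only the drawing would start. The forecaster reasoned from the structures alone that the central carbon C2 should be a hard electrophile, owing to the cumulated carbonyl.

Before we follow that thought, read the drawing with me. As drawn, from left to right, this step is a [2+2] cycloaddition of a ketene with an alkyne to a cyclobutenone. Partner A is `[CH2:8]=[C:2]=O`, which bears C2 and C8, and partner B is `C[C:3]#[C:9]C(F)F`, which bears C3 and C9. In partner A, C2 carries the oxygen and C8 is the methylene end. In partner B, C3 carries the methyl group and C9 carries the difluoromethyl group. The two bonds that form are C2-C3 and C8-C9. The product has a ring of four members.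

Now back to the forecaster. It expected C2 to engage the alkyne carbon C3 in the lead. It expected C8 to trail and to close onto C9 only after the transition state. The forecaster reasoned that the methyl group on C3 would be a mild donor and that the difluoromethyl group on C9 would be a strong withdrawing group. The forecaster argued that the positive charge developing on C9 would sit beside that group and be destabilised there. From this it expected a penalty in the barrier, above that of a simple alkyl alkyne with the same ketene. For the lengths, the forecaster expected C2-C3 to show genuine bond formation and C8-C9 to stay long with little bonding. It reasoned that an advanced bond and a barely started one would average out to a central transition state.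

Now we turn to the calculation and take one question at a time. Energies are given in electronic energy at ωB97M-V/def2-TZVP//B3LYP-D3(BJ)/def2-SVP in the gas phase, unless something else is named, and a barrier is counted from the complex of the two partners. What kind of point are we looking at? The saddle point of this step has a single imaginary frequency of 410i cm-1, and the path runs in one stage.

Next, how high is the climb? The calculation gives this step a 34.6 kcal/mol barrier in electronic energy above the complex of the two partners at ωB97M-V/def2-TZVP//B3LYP-D3(BJ)/def2-SVP in the gas phase. The blind forecast of 30.0 kcal/mol for the barrier in electronic energy above the complex of the two partners at ωB97M-V/def2-TZVP//B3LYP-D3(BJ)/def2-SVP in the gas phase lies 4.6 kcal/mol under the calculated value. The full step comes out with a -36.5 kcal/mol reaction energy in electronic energy between the minima at the two ends of the path at ωB97M-V/def2-TZVP//B3LYP-D3(BJ)/def2-SVP in the gas phase.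

Which pairing of frontier orbitals has the narrower gap? The gap from the HOMO of partner B to the LUMO of partner A at B3LYP-D3(BJ)/def2-SVP, 6.7 eV, is smaller than the gap from the HOMO of partner A to the LUMO of partner B at B3LYP-D3(BJ)/def2-SVP, 7.0 eV. The bond orders are of Wiberg's kind, in the IAO basis and the charges are IAO charges, at B3LYP-D3(BJ)/def2-SVP. Partner B has given up 0.19 e of charge at the transition state, and partner A has taken up 0.19 e of charge at the transition state.

Now look at the two new bonds, one at a time. The optimised structure has C2-C3 measuring 1.73 Å at the transition state. The forecast of 1.85 Å for C2-C3 is 0.12 Å longer than the calculated value and counts as a hit. For the bond at the methylene end it has C8-C9 measuring 2.46 Å. The forecast of 2.60 Å for C8-C9 is 0.14 Å longer than the calculated value and counts as a hit. The finished ring has C2-C3 measuring 1.50 Å at the product end of the path and C8-C9 measuring 1.53 Å.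

What about the motion across the saddle point? C2-C3 makes up 69% of the stretching of the two forming bonds in the imaginary mode, and C8-C9 makes up 31% of the stretching of the two forming bonds in the imaginary mode.

Last comes the question of how far each bond has travelled. The saddle point carries C2-C3 with a bond order of 0.58 at the transition state and C8-C9 with a bond order of 0.27. C2-C3 has covered 58% of the way to its product bond order, and C8-C9 has covered 27% of the way to its product bond order. The two forming bonds have made 42% of their change in bond order on average. The blind forecast that the transition state would be central holds: the transition state is central.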